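In `CC(=O)N(C)[C:2]1=[C:10](C)[CH2:9][CH:5]=[CH:7][CH2:4]1>>CC(=O)N(C)[c:2]1[c:10](C)[cH:9][cH:5][cH:7][cH:4]1.[H][H]`, C10 stands next to the reacting carbon C9 and bears a methyl group, and C2 stands next to the reacting carbon C4 and bears an amide nitrogen, which also carries a methyl group and an acetyl group.

As drawn, from left to right, this step is a loss of dihydrogen from a cyclohexa-1,4-diene to an arene.

What does the ring of `CC(=O)N(C)[C:2]1=[C:10](C)[CH2:9][CH:5]=[CH:7][CH2:4]1` hold? It has six carbons, with double bonds C10-C2 and C7-C5. Between these lie two methylene carbons: C9, joined to C10 and C5 and carrying H9, and C4, joined to C2 and C7 and carrying H4. Each of the two also bears one further hydrogen.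

Which bonds are drawn to change? H9-C9 and C4-H4 break, and H9-H4 forms, giving `[H][H]`.

What is new in the ring? In `CC(=O)N(C)[c:2]1[cH:4][cH:7][cH:5][cH:9][c:10]1C`, C9 and C4 each bear one hydrogen; C9-C10, C9-C5, C2-C4 and C4-C7 gain double-bond character, while C10-C2 and C7-C5 lose part of theirs.

Geometries from B3LYP-D3(BJ)/def2-SVP; on them electronic energies in the gas phase, barriers from the reactant at its lowest located minimum. This step's barrier is 47.0 kcal/mol at B3LYP-D3(BJ)/def2-SVP and 51.0 kcal/mol at ωB97M-V/def2-TZVP: it moves by +4.0 kcal/mol. Computed alike, 117 steps of its class show a median move of +3.7 kcal/mol; between +3.2 kcal/mol and +4.0 kcal/mol fall eight of ten moves: this step lies at the upper edge of that span. For a next step computed alike, put the ωB97M-V/def2-TZVP barrier at the B3LYP-D3(BJ)/def2-SVP barrier plus the class's median, allowance 0.5 kcal/mol: in the class itself that held for eight of ten or more of the steps. This step's own two misses: 4.0 kcal/mol with nothing added, 0.3 kcal/mol with the median added (50.7 kcal/mol against 51.0 kcal/mol); the second is within the allowance. This step is one of the 117 steps counted.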